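`C[C:9](C)=[C:5]=O.CC(C)[CH:6]=[C:1]=O`

Two methyl groups sit on C9 of `C[C:9](C)=[C:5]=O`. C9 carries no hydrogen, and its double bond runs to C5, which bears an oxygen through a second double bond. An isopropyl group and one hydrogen sit on C6 of `CC(C)[CH:6]=[C:1]=O`. Its double bond runs to C1, which likewise bears an oxygen through a second double bond. The step as drawn is `C[C:9](C)=[C:5]=O.CC(C)[CH:6]=[C:1]=O>>CC(C)[C@@H:6]1[C:5](=O)[C:9](C)(C)[C:1]1=O`.

The step drawn here, read from left to right, is a [2+2] cycloaddition of two ketenes to a cyclobutane-1,3-dione.

What does each molecule bring to the step? Each brings one carbon that holds the alkyl groups, C9 or C6, doubly bonded to one carbon that holds the oxygen, C5 or C1. Each oxygen-bearing carbon has no alkyl group of its own.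

Which atoms are joined? C9-C1 forms as a new bond, from the dimethyl-substituted carbon of one molecule to the oxygen-bearing carbon of the other. C5-C6 forms as a new bond, from the oxygen-bearing carbon of the first molecule to the isopropyl-substituted carbon of the second. Two bonds form, and each links an alkyl-bearing carbon to an oxygen-bearing carbon.

What becomes of the carbon-carbon double bonds? C9-C5 drops to a single bond, and C6-C1 drops to a single bond. No bond breaks as drawn.

What is new in the product, `CC(C)[C@@H:6]1[C:5](=O)[C:9](C)(C)[C:1]1=O`? It has a ring of four carbons, running C9, C5, C6, C1 and back to C9. C9 now bears its two methyl groups and two ring bonds. C6 bears its isopropyl group, its hydrogen and two ring bonds. C5 and C1 each bear a carbonyl oxygen and stand opposite each other in the ring.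

Counted from the separated molecules; in this class two molecules meet at the saddle point; all at B3LYP-D3(BJ)/def2-SVP, geometries and harmonic frequencies too, as ideal gases at 298.15 K and 1 atm each. A Gibbs free energy of activation adds to the electronic barrier the changes in zero-point energy, thermal enthalpy and, times minus the temperature, entropy. A correction of +13.3 kcal/mol leads from 11.8 kcal/mol in electronic energy to 25.1 kcal/mol in free energy. Two molecules become one unit at the saddle point, so free motion turns into vibration: the entropy term alone comes to +12.7 kcal/mol. 99 reactions counted for the class: a median correction of +13.8 kcal/mol, four in five between +12.9 kcal/mol and +14.7 kcal/mol; here it lies inside that range. Among these reactions a correction of +13.8 kcal/mol brought the electronic barrier to the one in free energy, within a margin of 0.9 kcal/mol, in at least four cases in five. Here: 11.8 kcal/mol plus 13.8 kcal/mol makes 25.6 kcal/mol, against 25.1 kcal/mol computed: 0.5 kcal/mol apart, inside the margin.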